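The question is how high the barrier of the step `C[C:1]([CH:5]=[CH2:3])=[CH2:6].c1cc(C[CH:9]=[O:7])ccn1>>C[C:1]1=[CH:5][CH2:3][O:7][C@H:9](Cc2ccncc2)[CH2:6]1` is, and how that number changes with the kind of energy, the level of theory and the medium.

In the diene, C1 bears the methyl group and is bonded to both C5 and C6, while C3 and C6 are the two methylene ends. In the aldehyde, C9 carries O7 as its carbonyl oxygen, one hydrogen and a methylene group that links it to the pyridine ring. As drawn, C6-C9 and C3-O7 form, and a six-membered ring holding O7 closes. C1-C5 rises to a double bond, while C6-C1, C5-C3 and C9-O7 each drop to a single bond.

As drawn, from left to right, this step is a hetero-Diels-Alder reaction of a diene with a heterodienophile.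

The forecaster reasoned that an aldehyde with only an alkyl substituent would be a weak dienophile. It thought that the methylene would insulate the pyridine ring from C9. It argued that no acid or conjugated withdrawing group would help the carbonyl. It concluded that this weakness would show in the barrier. The forecaster reasoned that trading two pi bonds for two sigma bonds should release energy. It thought that the strong carbon-oxygen pi bond would keep the gain smaller than in a ring closure made of carbon alone.

To put numbers on the step, we fix the setting, unless another is named: electronic energy, ωB97M-V/def2-TZVP//B3LYP-D3(BJ)/def2-SVP, the gas phase, with a barrier measured from the separated molecules. The calculation yields a barrier that comes to 24.0 kcal/mol above the separated molecules, in electronic energy at ωB97M-V/def2-TZVP//B3LYP-D3(BJ)/def2-SVP in the gas phase. The blind forecast of 30.0 kcal/mol for the barrier in electronic energy above the separated molecules at ωB97M-V/def2-TZVP//B3LYP-D3(BJ)/def2-SVP in the gas phase turned out 6.0 kcal/mol too high.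

Zero-point energy enters first, and the calculation then has a barrier that comes to 25.8 kcal/mol above the separated molecules, in electronic energy with zero-point energy at ωB97M-V/def2-TZVP//B3LYP-D3(BJ)/def2-SVP in the gas phase. Enthalpy comes next, with a barrier that comes to 25.0 kcal/mol above the separated molecules, in enthalpy at ωB97M-V/def2-TZVP//B3LYP-D3(BJ)/def2-SVP in the gas phase. Free energy brings a barrier that comes to 39.3 kcal/mol above the separated molecules, in free energy (harmonic, 1 atm) at ωB97M-V/def2-TZVP//B3LYP-D3(BJ)/def2-SVP in the gas phase. The change of standard state leaves a barrier that comes to 37.4 kcal/mol above the separated molecules, in free energy (harmonic, 1 M) at ωB97M-V/def2-TZVP//B3LYP-D3(BJ)/def2-SVP in the gas phase.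

The treatment of low modes after Grimme gives each vibration an entropy between that of a harmonic oscillator and that of a free rotor, the softer the vibration the closer to the rotor, while zero-point energy and enthalpy stay harmonic. With this treatment, the saddle point stands at a barrier that comes to 39.9 kcal/mol above the separated molecules, in free energy (low modes after Grimme, 1 atm) at ωB97M-V/def2-TZVP//B3LYP-D3(BJ)/def2-SVP in the gas phase. The same treatment at the other standard state ends at a barrier that comes to 38.0 kcal/mol above the separated molecules, in free energy (low modes after Grimme, 1 M) at ωB97M-V/def2-TZVP//B3LYP-D3(BJ)/def2-SVP in the gas phase.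

Now the level of theory. With the saddle point and the minima on both sides kept as optimised at B3LYP-D3(BJ)/def2-SVP, the barrier in electronic energy above the separated molecules in the gas phase comes to 18.0 kcal/mol at B3LYP-D3(BJ)/def2-SVP, 21.2 kcal/mol at ωB97X-D/def2-SVP, 25.1 kcal/mol at ωB97X-D/def2-TZVP and 24.0 kcal/mol at ωB97M-V/def2-TZVP. Read as a shift, with B3LYP-D3(BJ)/def2-SVP as the reference, ωB97X-D/def2-SVP//B3LYP-D3(BJ)/def2-SVP gives a barrier, counted from the separated molecules, that is 3.2 kcal/mol higher, in electronic energy in the gas phase. Likewise, with B3LYP-D3(BJ)/def2-SVP as the reference, ωB97X-D/def2-TZVP//B3LYP-D3(BJ)/def2-SVP gives a barrier, counted from the separated molecules, that is 7.1 kcal/mol higher, in electronic energy in the gas phase.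

Continuum solvent comes last, and the barrier, counted from the separated molecules, moves by 0.8 kcal/mol on the way from the gas phase into a conductor-like polarizable continuum model of acetonitrile, at B3LYP-D3(BJ)/def2-SVP, in electronic energy: the two values count as about the same. Next, the barrier, counted from the separated molecules, moves by 0.8 kcal/mol on the way from the gas phase into the SMD (solvation model based on density) continuum model of acetonitrile, at B3LYP-D3(BJ)/def2-SVP, in electronic energy: the two values count as about the same. Then, the barrier, counted from the separated molecules, moves by 0.5 kcal/mol on the way from the gas phase into a conductor-like polarizable continuum model of toluene, at B3LYP-D3(BJ)/def2-SVP, in electronic energy: the two values count as about the same. Finally, the barrier, counted from the separated molecules, moves by 0.7 kcal/mol on the way from the gas phase into the SMD (solvation model based on density) continuum model of toluene, at B3LYP-D3(BJ)/def2-SVP, in electronic energy: the two values count as about the same.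

The step ends in the ring. The path closes with a reaction energy of -24.8 kcal/mol between the minima at the two ends of the path, in electronic energy at B3LYP-D3(BJ)/def2-SVP in the gas phase. The calculation also has a reaction energy of -25.6 kcal/mol between the minima at the two ends of the path, in electronic energy at ωB97M-V/def2-TZVP//B3LYP-D3(BJ)/def2-SVP in the gas phase. Last stands a reaction energy of -29.8 kcal/mol between the separate, relaxed molecules of the two sides, in electronic energy at ωB97M-V/def2-TZVP//B3LYP-D3(BJ)/def2-SVP in the gas phase. The blind forecast of -20.0 kcal/mol for the reaction energy in electronic energy between the separate, relaxed molecules of the two sides at ωB97M-V/def2-TZVP//B3LYP-D3(BJ)/def2-SVP in the gas phase turned out 9.8 kcal/mol too high.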